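I start with the drawing and read it group by group: `C[C:7](C)([S@@+:3](c1ccc(C#N)cc1)[CH2-:9])[CH3:6]>>N#Cc1ccc([S:3][CH3:9])cc1.C[C:7](C)=[CH2:6]`. S3 carries a positive charge and three carbon groups. One is a benzene ring with a cyano group para to the sulfur. One is the tert-butyl group, attached through C7. One is the methylene carbon C9, with a negative charge. C7 holds three methyl carbons, and C6 is one of them. H6 sits on C6. So the negative carbon and that hydrogen both lie close in the drawing, with S3 and C7 between them.

Now I list what has to change. H6-C9 forms. H6-C6 breaks. C7-S3 breaks. C6-C7 rises to a double bond. The sulfur keeps its aryl ring and C9, and C9 ends up as a methyl group.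

As drawn, from left to right, this step is an alpha',beta elimination of a free sulfonium ylide over five centres, the ylide carbon taking the beta hydrogen, giving an alkene and a sulfide.

I fix the structures next. The saddle point and the minima on both sides were optimised at B3LYP-D3(BJ)/def2-SVP in gas phase. Every other level is a single point on those structures. I have three questions. How high is the saddle point at the level of the geometry? What does each other level give for this same saddle point? How far does each of those numbers lie from the first one?

Energies are given in electronic energy at B3LYP-D3(BJ)/def2-SVP in the gas phase and a barrier is counted from the reactant at its lowest located minimum, unless something else is named. I take the first question now. The calculation gives a 9.5 kcal/mol barrier above the reactant at its lowest located minimum, in electronic energy at B3LYP-D3(BJ)/def2-SVP in the gas phase.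

On to the second question, one level at a time. I keep the functional's name and swap the basis set, and I have an 11.2 kcal/mol barrier above the reactant at its lowest located minimum, in electronic energy at B3LYP-D3(BJ)/6-31G(d)//B3LYP-D3(BJ)/def2-SVP in the gas phase. Then I swap the functional and return to the basis set I began with. That single point carries an 11.5 kcal/mol barrier above the reactant at its lowest located minimum, in electronic energy at PBE0-D3(BJ)/def2-SVP//B3LYP-D3(BJ)/def2-SVP in the gas phase. Now a new functional with a new basis set, and I write down a 16.0 kcal/mol barrier above the reactant at its lowest located minimum, in electronic energy at M06-2X/6-311+G(d,p)//B3LYP-D3(BJ)/def2-SVP in the gas phase. One more of that kind remains, and it has a 19.3 kcal/mol barrier above the reactant at its lowest located minimum, in electronic energy at ωB97M-V/def2-TZVP//B3LYP-D3(BJ)/def2-SVP in the gas phase.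

I turn to the two ends of the step, in the same order. I begin with a reaction energy that comes to -34.2 kcal/mol between the separate, relaxed molecules of the two sides, in electronic energy at B3LYP-D3(BJ)/def2-SVP in the gas phase. Next comes a reaction energy that comes to -35.7 kcal/mol between the separate, relaxed molecules of the two sides, in electronic energy at B3LYP-D3(BJ)/6-31G(d)//B3LYP-D3(BJ)/def2-SVP in the gas phase. After that I note a reaction energy that comes to -30.1 kcal/mol between the separate, relaxed molecules of the two sides, in electronic energy at PBE0-D3(BJ)/def2-SVP//B3LYP-D3(BJ)/def2-SVP in the gas phase. The fourth entry is a reaction energy that comes to -34.8 kcal/mol between the separate, relaxed molecules of the two sides, in electronic energy at M06-2X/6-311+G(d,p)//B3LYP-D3(BJ)/def2-SVP in the gas phase. The fifth is a reaction energy that comes to -31.2 kcal/mol between the separate, relaxed molecules of the two sides, in electronic energy at ωB97M-V/def2-TZVP//B3LYP-D3(BJ)/def2-SVP in the gas phase.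

That leaves the third question, and I go through the barriers in the same order again. For the swapped basis set, in electronic energy in the gas phase, the change from B3LYP-D3(BJ)/def2-SVP to B3LYP-D3(BJ)/6-31G(d)//B3LYP-D3(BJ)/def2-SVP raises the barrier, counted from the reactant at its lowest located minimum, by 1.7 kcal/mol. For the swapped functional, in electronic energy in the gas phase, the change from B3LYP-D3(BJ)/def2-SVP to PBE0-D3(BJ)/def2-SVP//B3LYP-D3(BJ)/def2-SVP raises the barrier, counted from the reactant at its lowest located minimum, by 2.0 kcal/mol. For the first of the two new pairings, in electronic energy in the gas phase, the change from B3LYP-D3(BJ)/def2-SVP to M06-2X/6-311+G(d,p)//B3LYP-D3(BJ)/def2-SVP raises the barrier, counted from the reactant at its lowest located minimum, by 6.5 kcal/mol. For the second, in electronic energy in the gas phase, the change from B3LYP-D3(BJ)/def2-SVP to ωB97M-V/def2-TZVP//B3LYP-D3(BJ)/def2-SVP raises the barrier, counted from the reactant at its lowest located minimum, by 9.8 kcal/mol.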